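Start with the drawing: `CC[CH:8]=[N+:4]=[N-:5].CN(C)[C:7]#[C:2]C>>CC[C@H:8]1[N:4]=[N:5][C:7](N(C)C)=[C:2]1C`. On the left, C8 carries an ethyl group and one hydrogen and is bonded to N4, with N5 at the end of that chain. In the other molecule, C7 carries a dimethylamino group and C2 carries a methyl group, and these two carbons are joined by a triple bond.

The step drawn here, read from left to right, is a 1,3-dipolar cycloaddition of a diazo compound to an alkyne.

Two bonds have to form: C8-C2 and N5-C7. C8-N4 drops to a single bond. The product as drawn has a ring of five atoms, with a double bond between N4 and N5 and another between C2 and C7.

Anyone planning this reaction wants to know how high the barrier is. And how much does that number depend on the level used to work it out?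

In the calculation, the saddle point and the minima on both sides were optimised at B3LYP-D3(BJ)/def2-SVP, and every other level is a single point on those geometries. Here the level is B3LYP-D3(BJ)/def2-SVP in the gas phase, energies are told in electronic energy and a barrier is measured from the complex of the two partners, save where something else is named.

Take the other levels one at a time and look at the shift alone. To begin, in electronic energy in the gas phase, the change from B3LYP-D3(BJ)/def2-SVP to M06-2X/6-311+G(d,p)//B3LYP-D3(BJ)/def2-SVP raises the barrier, counted from the complex of the two partners, by 2.4 kcal/mol. Next in the row, in electronic energy in the gas phase, the change from B3LYP-D3(BJ)/def2-SVP to PBE0-D3(BJ)/def2-TZVP//B3LYP-D3(BJ)/def2-SVP moves the barrier, counted from the complex of the two partners, by 0.0 kcal/mol: the two values count as about the same.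

The remaining three levels share one functional and differ in basis set. For the first of them, in electronic energy in the gas phase, the change from B3LYP-D3(BJ)/def2-SVP to ωB97X-D/6-311+G(d,p)//B3LYP-D3(BJ)/def2-SVP raises the barrier, counted from the complex of the two partners, by 2.6 kcal/mol. For the second, in electronic energy in the gas phase, the change from B3LYP-D3(BJ)/def2-SVP to ωB97X-D/def2-SVP//B3LYP-D3(BJ)/def2-SVP raises the barrier, counted from the complex of the two partners, by 3.3 kcal/mol. For the third, in electronic energy in the gas phase, the change from B3LYP-D3(BJ)/def2-SVP to ωB97X-D/def2-TZVP//B3LYP-D3(BJ)/def2-SVP raises the barrier, counted from the complex of the two partners, by 4.2 kcal/mol.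

Now the barriers themselves, in the same order, with the geometry's own level in front. On the geometries optimised at B3LYP-D3(BJ)/def2-SVP, the saddle point's and those of the minima on both sides, the barrier in electronic energy above the complex of the two partners in the gas phase comes to 20.8 kcal/mol at B3LYP-D3(BJ)/def2-SVP, 23.2 kcal/mol at M06-2X/6-311+G(d,p), 20.8 kcal/mol at PBE0-D3(BJ)/def2-TZVP, 23.4 kcal/mol at ωB97X-D/6-311+G(d,p), 24.1 kcal/mol at ωB97X-D/def2-SVP and 25.0 kcal/mol at ωB97X-D/def2-TZVP.

And what about the other end of the path, where the ring stands complete? The step comes out with a reaction energy that comes to -53.1 kcal/mol in electronic energy between the minima at the two ends of the path at B3LYP-D3(BJ)/def2-SVP in the gas phase. Next stands a reaction energy that comes to -54.0 kcal/mol in electronic energy between the minima at the two ends of the path at M06-2X/6-311+G(d,p)//B3LYP-D3(BJ)/def2-SVP in the gas phase. Then comes a reaction energy that comes to -59.3 kcal/mol in electronic energy between the minima at the two ends of the path at PBE0-D3(BJ)/def2-TZVP//B3LYP-D3(BJ)/def2-SVP in the gas phase. The row continues with a reaction energy that comes to -57.0 kcal/mol in electronic energy between the minima at the two ends of the path at ωB97X-D/6-311+G(d,p)//B3LYP-D3(BJ)/def2-SVP in the gas phase. After that stands a reaction energy that comes to -59.5 kcal/mol in electronic energy between the minima at the two ends of the path at ωB97X-D/def2-SVP//B3LYP-D3(BJ)/def2-SVP in the gas phase. The row closes with a reaction energy that comes to -55.4 kcal/mol in electronic energy between the minima at the two ends of the path at ωB97X-D/def2-TZVP//B3LYP-D3(BJ)/def2-SVP in the gas phase.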